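`C[C-:5]([N+:10](c1ccncc1)=[CH2:8])[CH:1]=[C:6](C)[CH3:9]>>C/[C:5]([N:10](c1ccncc1)[CH3:8])=[CH:1]/[C:6](C)=[CH2:9]`

`C[C-:5]([N+:10](c1cccnc1)=[CH2:8])[CH:1]=[C:6](C)[CH3:9]>>C/[C:5]([N:10](c1cccnc1)[CH3:8])=[CH:1]/[C:6](C)=[CH2:9]`

Each of the two reactions drawn here, read from left to right, is a [1,6] shift of hydrogen from a methyl group, cis to the dipole on the far carbon of the vinyl group, to the methylene end of a vinyl azomethine ylide, giving an N-methyl-1-aminodiene.

One change separates the two: the pyridyl group on N10. In the 4-pyridyl member the ring nitrogen stands para to the ring carbon bonded to N10; in the 3-pyridyl member it stands meta to that carbon. Everything else is drawn alike, atom for atom. Each reactant carries no net charge: N10 has the formal plus charge and a double bond to the methylene carbon C8, and C5 has the formal minus charge. C5 also holds a methyl group and the vinyl unit of C1 and C6. C6 holds a second methyl group and C9, the methyl carbon bearing H9. Note the chain: C9, C6, C1, C5, N10, C8. In both reactions H9-C9 breaks and H9-C8 forms. C9-C6 rises to a double bond, C6-C1 drops to a single bond, C1-C5 rises to a double bond, and N10-C8 drops to a single bond. The changed group sits on N10, right next to C8, where H9 arrives. Its ring bonds are drawn the same on both sides of the arrow. In each product N10 is a neutral amine nitrogen holding the pyridyl ring, the new methyl group of C8 and the former H9, and C5. The diene runs C5, C1, C6, C9.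

A gap is called only where it is larger than 1.0 kcal/mol; the geometries come from B3LYP-D3(BJ)/def2-SVP for both levels; all barriers here are electronic energies in the gas phase; for either member a barrier is the height above the reactant at its lowest located minimum. The barriers at B3LYP/def2-SVP are 6.1 kcal/mol for the 4-pyridyl member and 4.2 kcal/mol for the 3-pyridyl member; the gap is 1.9 kcal/mol, and the lower barrier is the 3-pyridyl member's. At B3LYP-D3(BJ)/def2-SVP the calculation gives 4.9 kcal/mol for the 4-pyridyl member and 5.1 kcal/mol for the 3-pyridyl member, a gap of 0.2 kcal/mol: too close to call. Between B3LYP/def2-SVP and B3LYP-D3(BJ)/def2-SVP the two barriers move by -1.2 kcal/mol (the 4-pyridyl member) and +0.9 kcal/mol (the 3-pyridyl member); the gap between the two, counted as the 3-pyridyl member's barrier less the 4-pyridyl member's, changes from -1.9 kcal/mol to +0.2 kcal/mol, by 2.1 kcal/mol. Over 58 counted pairs, made of 63 reactions of this class, a single barrier moves by a median of 1.3 kcal/mol, the gap of a pair by a median of 0.3 kcal/mol, signs left aside; eight of ten gaps stay within 1.0 kcal/mol; taken over the 35 pairs whose gap is called at B3LYP/def2-SVP: the same order at B3LYP-D3(BJ)/def2-SVP in 30, the other order in none, too close to call in 5; this pair is one of those counted. With a further pair of the class in view, the gap at B3LYP/def2-SVP carries over to B3LYP-D3(BJ)/def2-SVP as it is, within 1.0 kcal/mol in eight cases of ten; against a gap's 0.3 kcal/mol, a barrier's own median move is 1.3 kcal/mol: twice as much or more; the 1.0 kcal/mol comes from the spread of the gaps' moves and says nothing of the error of either level. Worked on this pair: a move of 2.1 kcal/mol, beyond the allowance of 1.0 kcal/mol; the order of the two is called at B3LYP/def2-SVP and too close to call at B3LYP-D3(BJ)/def2-SVP.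

How often such an estimate holds was counted on some computed cases of the class; for further cases it may hold less often.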